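Exam question: trace the step `C[C:5]1(C)[CH:4]=[CH:7][C:3](C2CCC2)=[CH:1][S:6]1>>C[C:5](C)=[CH:4]/[CH:7]=[C:3](/C1CCC1)[CH:1]=[S:6]` along its path, from the reactant end to the product end, and state where the transition state lies and how high the barrier stands.

One bond has to break: S6-C5, which joins the sulfur to the saturated ring carbon C5. No two atoms that stand apart in the reactant have to be joined, so the step makes no new connection between atoms. The reactant is a ring of six atoms, S6, C1, C3, C7, C4 and C5, with two methyl groups on C5 and a cyclobutyl group on C3. The sulfur carries no hydrogen, and C1, C4 and C7 each carry one. The ring holds two carbon-carbon double bonds, and in the drawn product C4-C7 drops to a single bond and C3-C1 drops to a single bond. C5-C4 rises to a double bond, C7-C3 rises to a double bond and S6-C1 rises to a double bond. With S6-C5 broken, the six atoms stay connected as the chain S6, C1, C3, C7, C4, C5, and the sulfur is bonded to C1 alone.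

The step drawn here, read from left to right, is a six-electron ring opening of a 2H-thiopyran, in which the bond from sulfur to the saturated ring carbon breaks, to an open-chain thiocarbonyl compound with a cis middle double bond.

Three things stay open: how S6-C5 changes on the way, where the transition state lies, and how high the barrier stands. What follows is electronic energy at B3LYP-D3(BJ)/def2-SVP in the gas phase wherever nothing else is named, with each barrier counted from the minimum at the reactant end of the path. The bond orders are of Wiberg's kind, in the IAO basis.

Take S6-C5 as the bond to look at. What length and bond order does it have at a point on the climb? 24% of the way along the stretch of the path in which the bonds change the electronic energy at B3LYP-D3(BJ)/def2-SVP in the gas phase lies 14.8 kcal/mol above the minimum at the reactant end of the path; S6-C5 measures 2.20 Å (bond order 0.78).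

S6 and C5 remain the atoms to watch. By what point has S6-C5 made half of its change? S6-C5 has made half of its change by 53% of the stretch of the path in which the bonds change.

Where does the transition state lie? 70% of that stretch lies before the transition state.

Look once more at S6 and C5. 70% of the way along the stretch of the path in which the bonds change the electronic energy at B3LYP-D3(BJ)/def2-SVP in the gas phase lies 24.3 kcal/mol above the minimum at the reactant end of the path; S6-C5 measures 2.63 Å (bond order 0.28). The point at 70% of that stretch is not the path's end: its energy stands 4.9 kcal/mol above the minimum at the product end of the path. The step has a 19.4 kcal/mol reaction energy at B3LYP-D3(BJ)/def2-SVP in the gas phase, in electronic energy, between the minima at the two ends of the path.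

How high is the barrier? The climb comes out as a 24.3 kcal/mol barrier at B3LYP-D3(BJ)/def2-SVP in the gas phase, in electronic energy, above the minimum at the reactant end of the path. Beside it stands a 32.7 kcal/mol barrier at ωB97M-V/def2-TZVP//B3LYP-D3(BJ)/def2-SVP in the gas phase, in electronic energy, above the minimum at the reactant end of the path. Along the path the bonds change in one stage.

Is this transition state early or late? Early or late is judged here by the bond order: the breaking bond has come 74% of its way at the transition state (early under 40%, late over 60%), which makes it late; the place on the way, in per cent of the stretch, is a second measure.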